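`C=[C:7]=[C:9](O)[CH:5](C)[CH:3]=O`

Note to self on the four-atom ring: at the saddle point the reacting atoms C3, C5, C9 and C7 close up into a ring of four atoms, and every bond that changes lies in it. The step is `C=[C:7]=[C:9](O)[CH:5](C)[CH:3]=O>>C=[C:7]([CH:3]=O)/[C:9](O)=[CH:5]/C`.

Reading the reactant `C=[C:7]=[C:9](O)[CH:5](C)[CH:3]=O` as drawn: C7 is the middle carbon of the allene unit, double-bonded to a terminal methylene on one side and to C9 on the other. C9 carries the hydroxyl group and is singly bonded to C5. C5 carries a methyl group, a hydrogen and the aldehyde carbon C3. In the product `C=[C:7]([CH:3]=O)/[C:9](O)=[CH:5]/C` the aldehyde group sits on C7. So the formyl carbon walks from one end of the C5, C9, C7 chain to the other end. In bond terms: C7-C3 forms and C3-C5 breaks. Along the chain, C9-C5 rises to a double bond and C9-C7 drops to a single bond. The terminal methylene keeps its double bond to C7, the carbon-oxygen double bond of the aldehyde stays as drawn, and the product is a diene bearing the hydroxyl group on C9.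

The saddle point and the minima on both sides were optimised at B3LYP-D3(BJ)/def2-SVP in the gas phase. Every other level here is a single point on those geometries, nothing reoptimised.

Questions to keep open while going through this. How high is the climb to that four-atom ring at the geometry's own level? What does each of the other three levels make of the same climb? How does the reaction energy come out at each level? And by how much does each level's barrier differ from that of the geometry's own level?

Convention before any energy: what follows is electronic energy at B3LYP-D3(BJ)/def2-SVP in the gas phase wherever nothing else is named, with each barrier counted from the minimum at the reactant end of the path.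

Barriers, all four levels in a row: on the geometries optimised at B3LYP-D3(BJ)/def2-SVP, the saddle point's and those of the minima on both sides, the barrier in electronic energy above the minimum at the reactant end of the path in the gas phase comes to 45.6 kcal/mol at B3LYP-D3(BJ)/def2-SVP, 45.8 kcal/mol at B3LYP/def2-SVP, 45.9 kcal/mol at M06-2X/def2-TZVP and 46.2 kcal/mol at ωB97M-V/def2-TZVP.

Reaction energies get their own paragraph. For the geometry's own level I have a -23.3 kcal/mol reaction energy in electronic energy between the minima at the two ends of the path at B3LYP-D3(BJ)/def2-SVP in the gas phase. With the dispersion term left off there is a -23.2 kcal/mol reaction energy in electronic energy between the minima at the two ends of the path at B3LYP/def2-SVP//B3LYP-D3(BJ)/def2-SVP in the gas phase. Next in my list stands a -20.3 kcal/mol reaction energy in electronic energy between the minima at the two ends of the path at M06-2X/def2-TZVP//B3LYP-D3(BJ)/def2-SVP in the gas phase. The fourth entry is a -19.9 kcal/mol reaction energy in electronic energy between the minima at the two ends of the path at ωB97M-V/def2-TZVP//B3LYP-D3(BJ)/def2-SVP in the gas phase.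

Now the shifts of the barrier against the geometry's own level, same order of levels. To start, going from B3LYP-D3(BJ)/def2-SVP to B3LYP/def2-SVP//B3LYP-D3(BJ)/def2-SVP, in electronic energy in the gas phase, moves the barrier, counted from the minimum at the reactant end of the path, by 0.2 kcal/mol, which counts as about the same. Then, going from B3LYP-D3(BJ)/def2-SVP to M06-2X/def2-TZVP//B3LYP-D3(BJ)/def2-SVP, in electronic energy in the gas phase, moves the barrier, counted from the minimum at the reactant end of the path, by 0.2 kcal/mol, which counts as about the same. And for the remaining level, going from B3LYP-D3(BJ)/def2-SVP to ωB97M-V/def2-TZVP//B3LYP-D3(BJ)/def2-SVP, in electronic energy in the gas phase, moves the barrier, counted from the minimum at the reactant end of the path, by 0.6 kcal/mol, which counts as about the same.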